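I start with what is drawn. The reactant is `C=CCOc1cccc(SC)c1`, with labels `CSc1c[c:10]([O:9][CH2:8][CH:4]=[CH2:7])[cH:2][cH:3][cH:6]1`. I see a benzene ring with two groups on it. One is a methylthio group. The other is an allyloxy group, held on ring carbon C10 through O9. From O9 the chain runs to the methylene C8, then to C4, then to the terminal methylene C7. Next to C10 in the ring sits C2, which bears a hydrogen. Then come C3 and C6, each with a hydrogen too.

Now the product, `C=CC[C@H]1C=CC(SC)=CC1=O`, with labels `CSC1=C[C:10](=[O:9])[C@@H:2]([CH2:7][CH:4]=[CH2:8])[CH:3]=[CH:6]1`. C2 now carries the allyl chain, and it is joined through C7. O9 has no carbon chain any more. It is a carbonyl oxygen on C10. C2 has become a stereocentre with four single bonds.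

I list the changes. C2-C7 forms. O9-C8 breaks. C10-O9 rises to a double bond. C8-C4 rises to a double bond, and C4-C7 drops to a single bond. That turns the allyl unit end for end. The atoms C2, C10, O9, C8, C4 and C7 make a ring of six at the transition state, a chair. C3 and C6 lie outside that ring.

My questions. Do O9-C8 and C2-C7 change at once, or one after the other? Where on the path does the transition state lie? How high is the barrier?

I fix my conventions and then walk. For the bonds, bond orders are Wiberg bond orders in the IAO basis. For the heights, energies are given in electronic energy at B3LYP-D3(BJ)/def2-SVP in the gas phase, unless something else is named, and a barrier is counted from the minimum at the reactant end of the path.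

I begin at the reactant end of the stretch and look at two things, the gap from C2 to C7 and the ether bond at O9. In the calculation, 1% into the stretch of the path in which the bonds change, the electronic energy at B3LYP-D3(BJ)/def2-SVP in the gas phase stands at 12.2 kcal/mol above the minimum at the reactant end of the path; C2-C7 is 2.64 Å long (bond order 0.04), O9-C8 is 1.47 Å long (0.89).

Next I want to know where each of the two bonds passes its midpoint. For the ether bond, O9-C8 is half changed at 40% of the stretch of the path in which the bonds change. For the carbon-carbon bond, C2-C7 is half changed at 61% of that stretch.

Where does the top sit among these marks? The computed path says that the transition state comes at 52% of that stretch. At that place, at the transition state, C2-C7 is less advanced than O9-C8.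

I go on, past the top, toward the product end. The same two distances are what I watch. Here 76% into the stretch of the path in which the bonds change, the electronic energy at B3LYP-D3(BJ)/def2-SVP in the gas phase stands at 27.2 kcal/mol above the minimum at the reactant end of the path; C2-C7 is 1.94 Å long (bond order 0.66), O9-C8 is 2.31 Å long (0.11).

Is there any resting place on the way? In the computed profile, the path runs in one stage.

Now the height of the top. The path itself has a 32.7 kcal/mol barrier in electronic energy above the minimum at the reactant end of the path at B3LYP-D3(BJ)/def2-SVP in the gas phase. A single-point energy on the same geometries yields a 38.5 kcal/mol barrier in electronic energy above the minimum at the reactant end of the path at ωB97M-V/def2-TZVP//B3LYP-D3(BJ)/def2-SVP in the gas phase.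

One question is still open, the sequence of the two bonds. My answer from the whole path: along the path O9-C8 changes before C2-C7.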